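The trifluoromethyl member: `[CH2:4]=[S+:1][O-:8].C[C:5](C)=[CH:9]C(F)(F)F>>C[C:5]1(C)[O:8][S:1][CH2:4][C@@H:9]1C(F)(F)F`
The oxazol-2-yl member: `[CH2:4]=[S+:1][O-:8].C[C:5](C)=[CH:9]c1ncco1>>C[C:5]1(C)[O:8][S:1][CH2:4][C@@H:9]1c1ncco1`
As drawn, from left to right, either reaction is a 1,3-dipolar cycloaddition of a sulfine (a thiocarbonyl oxide) to an alkene.

Single change between the trifluoromethyl member and the oxazol-2-yl member: the group on C9. In the trifluoromethyl member it is a carbon carrying three fluorines; in the oxazol-2-yl member it is an oxazole ring, attached through the ring carbon between its nitrogen and its oxygen. Everything else in the drawings is identical.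

The sulfine is the same molecule in both: methylene carbon C4 double-bonded to S1, with the positive formal charge on S1 and the negative one on O8, which is attached to S1. The alkene has its double bond between C5 and C9. C5 carries two methyl groups; C9 carries one hydrogen and the varied group.

Two bonds form in each member: C4-C9 links the methylene end of the sulfine to the alkene, and O8-C5 links the sulfine oxygen to the dimethyl carbon. No bond breaks outright. C4-S1 drops to a single bond, and so does C9-C5.

Note on position: the varied group sits directly on C9, an atom that gains a new bond.

Each product is a saturated five-membered ring running O8, S1, C4, C9, C5, with both methyl groups on C5 and the varied group on C9.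

No structure is optimised anew for either level: the geometries are those of B3LYP-D3(BJ)/def2-SVP; the barriers are given in electronic energy, in the gas phase; at 1.0 kcal/mol or less a gap counts as too close to call; for either member a barrier is the height above the separated molecules.

At B3LYP-D3(BJ)/def2-SVP, the trifluoromethyl member has a barrier of 5.9 kcal/mol and the oxazol-2-yl member one of 8.6 kcal/mol: the two lie 2.7 kcal/mol apart, and the trifluoromethyl member has the lower barrier.

At B3LYP-D3(BJ)/def2-TZVP the calculation gives 15.2 kcal/mol for the trifluoromethyl member and 16.6 kcal/mol for the oxazol-2-yl member: the two lie 1.4 kcal/mol apart, and the trifluoromethyl member has the lower barrier.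

The change from B3LYP-D3(BJ)/def2-SVP to B3LYP-D3(BJ)/def2-TZVP moves the trifluoromethyl member's barrier by +9.3 kcal/mol and the oxazol-2-yl member's by +8.0 kcal/mol; the gap between the two, counted as the oxazol-2-yl member's barrier less the trifluoromethyl member's, changes from +2.7 kcal/mol to +1.4 kcal/mol, by 1.3 kcal/mol.

Across 436 counted pairs of 356 reactions in this class, the median size of a barrier's move is 9.1 kcal/mol, that of a gap's move 0.9 kcal/mol; 1.5 kcal/mol or less is the move of eight gaps in ten; among the 297 pairs with a called gap at B3LYP-D3(BJ)/def2-SVP the order is the same at B3LYP-D3(BJ)/def2-TZVP for 243, the other way round for none and too close to call for 54; this pair is one of those counted.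

Turning to a further pair of the class, the gap at B3LYP-D3(BJ)/def2-SVP carries over to B3LYP-D3(BJ)/def2-TZVP as it is, within 1.5 kcal/mol in eight cases of ten; a single barrier is another matter: its median move, 9.1 kcal/mol, is at least twice the gap's, 0.9 kcal/mol; how true either level is lies outside these numbers.

With 1.3 kcal/mol, the move of this pair's gap lies within the allowance of 1.5 kcal/mol; and the order stands: the lower barrier is the trifluoromethyl member's at B3LYP-D3(BJ)/def2-SVP and at B3LYP-D3(BJ)/def2-TZVP.

How often such an estimate holds was counted on some computed cases of the class; for further cases it may hold less often.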